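`Clc1ccc([C:2]#[N+:4][S-:5])cc1.C/[CH:1]=[CH:3]\C=O`

Notes on the four-member series. C2, the carbon end of the carbon-nitrogen-sulfur chain, carries the group that varies. N4 sits next to it, drawn with the positive charge, and S5 is the free end, drawn with the negative charge. The partner is the same throughout, `C/[CH:1]=[CH:3]\C=O`: C3 carries the aldehyde group and C1 carries the methyl group. The labels, using the 4-chlorophenyl case: `Clc1ccc([C:2]#[N+:4][S-:5])cc1.C/[CH:1]=[CH:3]\C=O>>C[C@@H:1]1[S:5][N:4]=[C:2](c2ccc(Cl)cc2)[C@@H:3]1C=O`. In each member C2-C3 forms, S5-C1 forms and C3-C1 drops to a single bond, while C2-N4 is drawn triple on the left and double on the right. The product is a five-membered ring holding one sulfur and one nitrogen.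

What differs sits directly on C2. Two members put a benzene ring there: `[S-:5][N+:4]#[C:2]c1ccc(Cl)cc1` has its chlorine on the ring carbon opposite the one bound to C2, and `Fc1ccccc1[C:2]#[N+:4][S-:5]` has its fluorine on the ring carbon right next to that one. The other two put a methylene carbon there: in `COC(=O)C[C:2]#[N+:4][S-:5]` that carbon carries the ester group, and in `CCC[C:2]#[N+:4][S-:5]` it continues into the propyl chain. Two pairs, then: a ring on C2 and a saturated carbon on C2.

From the structures alone, one would expect the barrier to depend on how readily the chain donates into the aldehyde partner. The forecaster reasoned that the propyl group would leave the chain the most nucleophilic and give the lowest barrier. The forecaster thought that the ester group would pull weakly through the methylene carbon and put its member a little above propyl. The two rings should conjugate with the chain and stabilise the reactant, and the forecaster expected the halogens to withdraw further and give these two the higher barriers. The forecaster judged that the fluorine beside C2 would obstruct the approach of C3 and leave the 2-fluorophenyl member just above the 4-chlorophenyl member.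

Now the energies. Energies are given in electronic energy at ωB97M-V/def2-TZVP//B3LYP-D3(BJ)/def2-SVP in the gas phase, unless something else is named, and a barrier is counted from the separated molecules. For the order of the four, the blind forecast that the barriers would rise in the order the propyl member, the (methoxycarbonyl)methyl member, the 4-chlorophenyl member and the 2-fluorophenyl member does not hold: in rising order of the barrier in electronic energy above the separated molecules at ωB97M-V/def2-TZVP//B3LYP-D3(BJ)/def2-SVP in the gas phase: the (methoxycarbonyl)methyl member, 1.6 kcal/mol; the propyl member, 2.9 kcal/mol; the 2-fluorophenyl member, 5.2 kcal/mol, and the 4-chlorophenyl member, 5.4 kcal/mol, about the same. The four members span a range of 3.8 kcal/mol between the lowest and the highest value of the barrier in electronic energy above the separated molecules at ωB97M-V/def2-TZVP//B3LYP-D3(BJ)/def2-SVP in the gas phase in the series.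

Each member also has a barrier from the method used for the geometries. That set has a range of 4.9 kcal/mol between the lowest and the highest value of the barrier in electronic energy above the separated molecules at B3LYP-D3(BJ)/def2-SVP in the gas phase in the series. It holds a -2.2 kcal/mol barrier in electronic energy above the separated molecules at B3LYP-D3(BJ)/def2-SVP in the gas phase for the (methoxycarbonyl)methyl member. It also holds a -0.9 kcal/mol barrier in electronic energy above the separated molecules at B3LYP-D3(BJ)/def2-SVP in the gas phase for the propyl member.

Now the reaction energies. In rising order of the reaction energy in electronic energy between the separate, relaxed molecules of the two sides at ωB97M-V/def2-TZVP//B3LYP-D3(BJ)/def2-SVP in the gas phase: the (methoxycarbonyl)methyl member, -53.3 kcal/mol; the 4-chlorophenyl member, -49.2 kcal/mol, and the 2-fluorophenyl member, -48.2 kcal/mol, about the same; the propyl member, -46.5 kcal/mol. Does the reaction energy go along with the barrier here? Among the four members, in three of the five pairs that differ in both, the lower barrier in electronic energy above the separated molecules at ωB97M-V/def2-TZVP//B3LYP-D3(BJ)/def2-SVP in the gas phase goes with the lower reaction energy between the separate, relaxed molecules of the two sides, in the other two with the higher: the two do not go one way together.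

Next, the two forming bonds. In rising order of the length of S5-C1 at the transition state: the propyl member, 2.50 Å, and the 2-fluorophenyl member, 2.51 Å, and the 4-chlorophenyl member, 2.52 Å, about the same; the (methoxycarbonyl)methyl member, 2.56 Å. For the other forming bond, the optimised structures have C2-C3 at 2.33 Å at the transition state of the 4-chlorophenyl member and C2-C3 at 2.33 Å at the transition state of the 2-fluorophenyl member. The pair with the saturated carbon on C2 has C2-C3 at 2.29 Å at the transition state of the (methoxycarbonyl)methyl member and C2-C3 at 2.30 Å at the transition state of the propyl member.

How far have these bonds come? The bond orders are of Wiberg's kind, in the IAO basis, at B3LYP-D3(BJ)/def2-SVP. The transition state is early in all four members. On average the two forming bonds stand at 31% of their change in bond order at the transition state of the (methoxycarbonyl)methyl member, and on average the two forming bonds stand at 32% of their change in bond order at the transition state of the 4-chlorophenyl member. On average the two forming bonds stand at 33% of their change in bond order at the transition state of the 2-fluorophenyl member, and on average the two forming bonds stand at 33% of their change in bond order at the transition state of the propyl member.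

And how evenly do the two change? The pair with a ring on C2 has a synchronicity of 0.85 at the transition state of the 4-chlorophenyl member and a synchronicity of 0.84 at the transition state of the 2-fluorophenyl member. The remaining pair has a synchronicity of 0.84 at the transition state of the (methoxycarbonyl)methyl member and a synchronicity of 0.81 at the transition state of the propyl member.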